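The sulfoxide on the left of `FC(F)(F)c1ccc([S@@:6]([CH2:5][CH3:1])=[O:2])cc1>>[CH2:1]=[CH2:5].FC(F)(F)c1ccc([S:6][OH:2])cc1` has three groups on S6: the oxygen O2, an ethyl group bound through its methylene carbon C5, and a phenyl ring with a trifluoromethyl group para to the sulfur. The step drawn here, read from left to right, is a sulfoxide syn elimination. The ethyl group ends in the methyl carbon C1, which bears three hydrogens, H1 among them, and C5 bears two hydrogens. O2 bears no hydrogen on the left, and S6 is drawn there as a stereocentre with a defined configuration. The right side holds two separate molecules. One is ethene, built from C1 and C5, each with two hydrogens. The other is a sulfenic acid, in which S6 is bound to the aryl ring and to O2, and O2 bears the former H1. One bond is new, H1-O2, and two are gone, H1-C1 and C5-S6. H1 passes from C1 to O2. C1-C5, a single bond on the left, rises to a double bond in ethene. The sulfur-oxygen bond is drawn double in the sulfoxide and single in the acid, and no atom on either side carries a formal charge as drawn. The comparison is of electronic energies in the gas phase; reaction energies are differences between the separate, relaxed molecules of the two sides; only the level of the energy changes: the geometries are those of B3LYP-D3(BJ)/def2-SVP. The reaction energy of this step is 18.2 kcal/mol at M06-2X/def2-TZVP, 20.0 kcal/mol at ωB97M-V/def2-TZVP; that is a shift of +1.8 kcal/mol. Over 87 counted steps of this class, the shift has a median of +1.9 kcal/mol, eight of ten from +1.5 kcal/mol to +2.3 kcal/mol; this step, one of those counted, lies inside that span. On a further step of the class, the class's rule gives its reaction energy at ωB97M-V/def2-TZVP as the one at M06-2X/def2-TZVP plus 1.9 kcal/mol, usually to within 0.4 kcal/mol, that span's farthest reach from its median; that margin is on the change of level alone. Applied to this step, the rule turns 18.2 kcal/mol into 20.1 kcal/mol (plus 1.9 kcal/mol); the value computed at ωB97M-V/def2-TZVP is 20.0 kcal/mol, a gap of 0.1 kcal/mol, inside the margin.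

How often such an estimate holds was counted on some computed cases of the class; for further cases it may hold less often.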